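In `C[C@H:6]1[C:3](=O)[CH:4]=[C:9]1c1ccccc1F>>C/[CH:6]=[C:9](/c1ccccc1F)[CH:4]=[C:3]=O`, a methyl group sits on C6, an ortho-fluorophenyl group on C9 and a carbonyl oxygen on C3, while C4 carries one hydrogen. The reactant as drawn holds a four-membered ring. C3-C6 breaks. C4-C9 drops to a single bond, C3-C4 rises to a double bond, and C9-C6 rises to a double bond. As drawn, from left to right, this step is an electrocyclic ring opening of a cyclobutenone to a vinylketene.

From the structures one would expect each substituent to affect the climb. The forecaster reasoned that the methyl group on C6 would act as a donor and ease the opening. It also reasoned that the aryl group on C9 would begin to conjugate with the new pi system at the transition state, which should ease the opening further. The forecaster concluded that both groups would bring the barrier down from that of an unsubstituted ring. The loss of the small ring should supply the main driving force. That gain should be largely offset by trading a sigma bond for a pi bond and by forming a cumulene of high energy. One would therefore expect a step close to thermoneutral and slightly uphill in electronic energy.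

For the numbers, unless something else is named, an energy here is an electronic energy at ωB97M-V/def2-TZVP on geometries from B3LYP-D3(BJ)/def2-SVP in the gas phase, and a barrier is counted from the reactant at its lowest located minimum. The calculation arrives at a barrier of 33.1 kcal/mol in electronic energy above the reactant at its lowest located minimum at ωB97M-V/def2-TZVP//B3LYP-D3(BJ)/def2-SVP in the gas phase. The blind forecast of 28.0 kcal/mol for the barrier in electronic energy above the reactant at its lowest located minimum at ωB97M-V/def2-TZVP//B3LYP-D3(BJ)/def2-SVP in the gas phase lies 5.1 kcal/mol under the calculated value.

Zero-point energy is the next term to enter, and with it the saddle point stands at a barrier of 31.4 kcal/mol in electronic energy with zero-point energy above the reactant at its lowest located minimum at ωB97M-V/def2-TZVP//B3LYP-D3(BJ)/def2-SVP in the gas phase. On the enthalpy scale, the step has a barrier of 31.4 kcal/mol in enthalpy above the reactant at its lowest located minimum at ωB97M-V/def2-TZVP//B3LYP-D3(BJ)/def2-SVP in the gas phase. The harmonic free energy comes out as a barrier of 31.4 kcal/mol in free energy (harmonic, 1 atm) above the reactant at its lowest located minimum at ωB97M-V/def2-TZVP//B3LYP-D3(BJ)/def2-SVP in the gas phase. With the low modes treated after Grimme, the value stands as a barrier of 31.4 kcal/mol in free energy (low modes after Grimme, 1 atm) above the reactant at its lowest located minimum at ωB97M-V/def2-TZVP//B3LYP-D3(BJ)/def2-SVP in the gas phase. The standard state of a free energy for dissolved species names the reference concentration at which every species is counted. On the molar scale, the harmonic treatment yields a barrier of 31.4 kcal/mol in free energy (harmonic, 1 M) above the reactant at its lowest located minimum at ωB97M-V/def2-TZVP//B3LYP-D3(BJ)/def2-SVP in the gas phase. Combining that scale with the low modes after Grimme yields a barrier of 31.4 kcal/mol in free energy (low modes after Grimme, 1 M) above the reactant at its lowest located minimum at ωB97M-V/def2-TZVP//B3LYP-D3(BJ)/def2-SVP in the gas phase. Going from electronic energy to free energy (harmonic, 1 M) at B3LYP-D3(BJ)/def2-SVP in the gas phase lowers the barrier, counted from the reactant at its lowest located minimum, by 1.7 kcal/mol.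

The count can also begin elsewhere. The minimum at the reactant end of the path is a starting point of its own, and from it the calculation has a barrier of 32.3 kcal/mol in electronic energy above the minimum at the reactant end of the path at ωB97M-V/def2-TZVP//B3LYP-D3(BJ)/def2-SVP in the gas phase.

What remains is where the step leads. The opening has a reaction energy in electronic energy between the minima at the two ends of the path at ωB97M-V/def2-TZVP//B3LYP-D3(BJ)/def2-SVP in the gas phase that comes to 2.7 kcal/mol. The path shows a reaction energy in electronic energy between the minima at the two ends of the path at B3LYP-D3(BJ)/def2-SVP in the gas phase that comes to 2.0 kcal/mol. The step carries a reaction energy in electronic energy between the separate, relaxed molecules of the two sides at ωB97M-V/def2-TZVP//B3LYP-D3(BJ)/def2-SVP in the gas phase that comes to 2.6 kcal/mol. The blind forecast of 4.0 kcal/mol for the reaction energy in electronic energy between the separate, relaxed molecules of the two sides at ωB97M-V/def2-TZVP//B3LYP-D3(BJ)/def2-SVP in the gas phase lies 1.4 kcal/mol over the calculated value and counts as a hit.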